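In `FC(F)(F)[C:4](=[N+:2]=[N-:8])/[CH:3]=[N:7]/c1ccccc1Cl>>FC(F)(F)[c:4]1[n:2][n:8][n:7](-c2ccccc2Cl)[cH:3]1` one bond has to be made, N7-N8, and none has to be broken. C4 carries the trifluoromethyl group and the diazo unit, whose end nitrogen is N8. C3 carries a hydrogen and is double-bonded to N7, and N7 carries the chlorophenyl ring. N8 and N7 are linked through N2, C4 and C3, so a bond between them closes a five-membered ring. In that ring C3-C4 rises to a double bond, and N7-C3 and C4-N2 each drop to a single bond. As drawn, from left to right, this step is a ring closure of an alpha-diazoimine to a 1,2,3-triazole.

How high is the barrier to this closure, and what energy separates reactant and product? The level is B3LYP-D3(BJ)/def2-SVP in the gas phase, the energies are given in electronic energy and a barrier is counted from the reactant at its lowest located minimum, unless something else is named. The saddle point and the minima on both sides were optimised at B3LYP-D3(BJ)/def2-SVP, and each further level in this text is a single point on those geometries. For the closure the calculation finds a barrier of 5.2 kcal/mol in electronic energy above the reactant at its lowest located minimum at B3LYP-D3(BJ)/def2-SVP in the gas phase. The step as a whole comes with a reaction energy that comes to -19.2 kcal/mol in electronic energy between the reactant and the product, each at its lowest located minimum at B3LYP-D3(BJ)/def2-SVP in the gas phase.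

What does B3LYP/def2-SVP give on the same geometries? Single points there yield a barrier of 5.8 kcal/mol in electronic energy above the reactant at its lowest located minimum at B3LYP/def2-SVP//B3LYP-D3(BJ)/def2-SVP in the gas phase. Beside it stands a reaction energy that comes to -18.4 kcal/mol in electronic energy between the reactant and the product, each at its lowest located minimum at B3LYP/def2-SVP//B3LYP-D3(BJ)/def2-SVP in the gas phase. From B3LYP-D3(BJ)/def2-SVP to B3LYP/def2-SVP//B3LYP-D3(BJ)/def2-SVP the barrier, counted from the reactant at its lowest located minimum, moves by 0.6 kcal/mol: the two values count as about the same; both barriers are in electronic energy in the gas phase.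

And ωB97X-D/def2-SVP, with the basis set kept and another functional in place? On those geometries the closure comes out at a barrier of 7.1 kcal/mol in electronic energy above the reactant at its lowest located minimum at ωB97X-D/def2-SVP//B3LYP-D3(BJ)/def2-SVP in the gas phase. The closure then carries a reaction energy that comes to -24.7 kcal/mol in electronic energy between the reactant and the product, each at its lowest located minimum at ωB97X-D/def2-SVP//B3LYP-D3(BJ)/def2-SVP in the gas phase. From B3LYP-D3(BJ)/def2-SVP to ωB97X-D/def2-SVP//B3LYP-D3(BJ)/def2-SVP the barrier, counted from the reactant at its lowest located minimum, rises by 1.9 kcal/mol; both barriers are in electronic energy in the gas phase.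

What of a third functional, taken first with a different basis set, M06-2X/6-31G(d)? The calculation arrives at a barrier of 8.8 kcal/mol in electronic energy above the reactant at its lowest located minimum at M06-2X/6-31G(d)//B3LYP-D3(BJ)/def2-SVP in the gas phase. With it goes a reaction energy that comes to -23.8 kcal/mol in electronic energy between the reactant and the product, each at its lowest located minimum at M06-2X/6-31G(d)//B3LYP-D3(BJ)/def2-SVP in the gas phase. From B3LYP-D3(BJ)/def2-SVP to M06-2X/6-31G(d)//B3LYP-D3(BJ)/def2-SVP the barrier, counted from the reactant at its lowest located minimum, rises by 3.6 kcal/mol; both barriers are in electronic energy in the gas phase.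

One question remains: what happens when the basis set of that last level is exchanged, giving M06-2X/def2-TZVP? On the same geometries the closure now stands at a barrier of 10.0 kcal/mol in electronic energy above the reactant at its lowest located minimum at M06-2X/def2-TZVP//B3LYP-D3(BJ)/def2-SVP in the gas phase. The reactant and the product are separated by a reaction energy that comes to -21.3 kcal/mol in electronic energy between the reactant and the product, each at its lowest located minimum at M06-2X/def2-TZVP//B3LYP-D3(BJ)/def2-SVP in the gas phase. From B3LYP-D3(BJ)/def2-SVP to M06-2X/def2-TZVP//B3LYP-D3(BJ)/def2-SVP the barrier, counted from the reactant at its lowest located minimum, rises by 4.8 kcal/mol; both barriers are in electronic energy in the gas phase.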